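`O=[C:9]1[CH:3]=[C:2](Cl)[C@@H:5]1F`

Notes to self: one ring opening, two different groups on C5.

Both reactants are four-membered rings with a ketone carbon in the ring and a chlorine on a ring alkene carbon. Here they are, fluoro member and then tert-butyl member: `O=[C:9]1[CH:3]=[C:2](Cl)[C@@H:5]1F` and `CC(C)(C)[C@@H:5]1[C:9](=O)[CH:3]=[C:2]1Cl`. C9 is the carbonyl carbon, C3 carries the ring hydrogen, C2 carries the chlorine, and C5 carries the group that varies. That makes the change sit directly on a reacting atom, at one end of the bond that breaks. The fluoro reaction as a whole is `O=[C:9]1[CH:3]=[C:2](Cl)[C@@H:5]1F>>O=[C:9]=[CH:3]/[C:2](Cl)=[CH:5]\F`. C9-C5 breaks, C9-C3 rises to a double bond, C2-C5 rises to a double bond and C3-C2 drops to a single bond. The tert-butyl reaction changes the same bonds, and it ends at `CC(C)(C)/C=C(/Cl)C=C=O`.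

From the structures alone, the forecaster reasoned that the group on C5 would end up turned toward the ketene end. It mistakenly expected the lone pairs of fluorine to stabilise the transition structure; they do so on outward rotation, but are destabilising on an inward rotation such as this one. It thought fluorine small enough to sit beside the ketene end. Fluorine on C5 should also weaken C9-C5 by polarising it. The tert-butyl group should gain nothing electronically, and it would have to swing past C3 and its hydrogen while the ring was still partly closed. The forecaster concluded that the fluoro member would have the lower barrier by a clear margin.

The level is ωB97M-V/def2-TZVP//B3LYP-D3(BJ)/def2-SVP in the gas phase and the energies are given in electronic energy, unless something else is named; a barrier is counted from the reactant at its lowest located minimum. On the order of the two members, the blind forecast that the fluoro member would have the lower barrier does not hold: the barrier in electronic energy above the reactant at its lowest located minimum at ωB97M-V/def2-TZVP//B3LYP-D3(BJ)/def2-SVP in the gas phase for the fluoro member, 35.2 kcal/mol, is higher than that for the tert-butyl member, 31.6 kcal/mol. The blind forecast of 5.0 kcal/mol for the gap by which the fluoro member would lie below the other, both barriers taken in electronic energy above the reactant at its lowest located minimum at ωB97M-V/def2-TZVP//B3LYP-D3(BJ)/def2-SVP in the gas phase, came out 8.6 kcal/mol too large.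

Written as one difference between the members, the barrier in electronic energy above the reactant at its lowest located minimum at ωB97M-V/def2-TZVP//B3LYP-D3(BJ)/def2-SVP in the gas phase of the fluoro member lies 3.6 kcal/mol above that of the tert-butyl member.

Now the transition states. By bond order is meant the Wiberg bond order in the IAO basis, by charge the IAO charge, at B3LYP-D3(BJ)/def2-SVP. The group stands on C5. The bond to ask about is C9-C5. C9-C5 at the transition state of the tert-butyl member, 2.17 Å, is longer than that bond at the transition state of the fluoro member, 2.12 Å. Placing each saddle point on the path, the transition state of the tert-butyl member is late, while the transition state of the fluoro member is central.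

Next, the two ends of the breaking bond. On the atom that carries the group, the charge on C5 at the transition state of the fluoro member, 0.05 e, is more positive than that at the transition state of the tert-butyl member, -0.22 e. At the carbonyl end, the charge on C9 at the transition state of the tert-butyl member, 0.40 e, and that at the transition state of the fluoro member, 0.41 e, are about the same.

Then the open products, the fluoro one being `O=C=C/C(Cl)=C\F`. For where the step ends, the reaction energy in electronic energy between the separate, relaxed molecules of the two sides at ωB97M-V/def2-TZVP//B3LYP-D3(BJ)/def2-SVP in the gas phase for the fluoro member, -1.6 kcal/mol, is lower than that for the tert-butyl member, 3.2 kcal/mol.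

One more pair of barriers to keep beside these: the barrier in electronic energy above the reactant at its lowest located minimum at B3LYP-D3(BJ)/def2-SVP in the gas phase for the tert-butyl member, 28.5 kcal/mol, is lower than that for the fluoro member, 31.0 kcal/mol.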